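Notes on one pair of beta-lactones.

`O=[C:1]1[O:2][CH2:5][C@@H:9]1Cl>>O=[C:1]=[O:2].Cl[CH:9]=[CH2:5]`

`O=[C:1]1[O:2][CH2:5][C@H:9]1OC(F)(F)F>>O=[C:1]=[O:2].FC(F)(F)O[CH:9]=[CH2:5]`

Read from left to right, both reactions drawn here are of one class: each is a loss of carbon dioxide from a beta-lactone ([2+2] cycloreversion to an alkene).

The single change: the chloro member carries a chlorine on C9, and the trifluoromethoxy member carries a trifluoromethoxy group there, bound to C9 through its own oxygen. Nothing else differs between the two reactants. Each reactant is a four-membered lactone ring with one carbonyl oxygen outside the ring. Going round the ring: carbonyl carbon C1, ring oxygen O2, methylene carbon C5, then C9, which holds one hydrogen plus the varied group and is joined back to C1. In both members the same two bonds break, C9-C1 and C5-O2, and the ring comes apart into two molecules. No bond forms between atoms that start unjoined. Instead, two bonds already there change: C9-C5 rises to a double bond, and O2-C1 rises to a double bond. The varied group stands directly on a reacting atom, C9, which is one end of both C9-C1 and C9-C5. C1 departs with its two oxygens as carbon dioxide in both members. C9 and C5 remain as the alkene: chloroethene from the chloro member, trifluoromethoxyethene from the trifluoromethoxy member.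

Gaps of 1.0 kcal/mol or less are left uncalled; one set of geometries, from the gas phase, serves both media; the numbers compared are electronic energies at B3LYP-D3(BJ)/def2-SVP; a barrier means, for both members, the height above the reactant at its lowest located minimum.

In the gas phase the calculation gives 41.3 kcal/mol for the chloro member and 43.1 kcal/mol for the trifluoromethoxy member; between the two lies a gap of 1.8 kcal/mol, the chloro member being the lower.

The chloro member's barrier stands at 40.8 kcal/mol and the trifluoromethoxy member's at 42.7 kcal/mol in a conductor-like polarizable continuum model of toluene: the two lie 1.9 kcal/mol apart, and the chloro member has the lower barrier.

Set against the gas phase, the conductor-like model of toluene moves the chloro member's barrier by -0.5 kcal/mol and the trifluoromethoxy member's by -0.4 kcal/mol; the gap between the two, counted as the trifluoromethoxy member's barrier less the chloro member's, changes from +1.8 kcal/mol to +1.9 kcal/mol, by 0.1 kcal/mol.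

Taking the counted pairs of the class together, 196 pairs of 106 reactions, 2.2 kcal/mol is the median size of a barrier's move and 0.8 kcal/mol that of a gap's; eight of ten gaps move by 1.6 kcal/mol or less; of the 151 pairs whose gap is called in the gas phase, the order in the conductor-like model of toluene is the same in 145, the reverse in none and too close to call in 6; this pair is one of those counted.

With a further pair of the class in view, carry the gap over from the gas phase to the conductor-like model of toluene unchanged and allow 1.6 kcal/mol, which covers eight cases of ten; against a gap's 0.8 kcal/mol, a barrier's own median move is 2.2 kcal/mol: twice as much or more; how true the continuum model is lies outside these numbers.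

For this pair the gap's move is 0.1 kcal/mol: within the 1.6 kcal/mol that covers eight cases of ten; the order of the two holds, with the chloro member the lower in the gas phase as in the conductor-like model of toluene.

How often such an estimate holds was counted on some computed cases of the class; for further cases it may hold less often.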